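Look at the two molecules as they are drawn, and start with what sits on the atoms that react. Here is the step: `[N-:5]=[N+:9]=[O:7].Clc1cccc(C[C:2]#[CH:4])c1>>Clc1cccc(C[c:2]2[o:7][n:9][n:5][cH:4]2)c1`

Take the small molecule. N5 carries a formal negative charge, N9 in the middle carries a formal positive charge, and O7 stands at the other end, bonded to N9. Now take the alkyne. C4 carries one hydrogen beside its triple bond to C2. C2 carries a methylene group, and that methylene group leads on to a benzene ring with a chlorine atom on it. So the two ends of the triple bond differ. Which end meets which? As drawn, O7 goes to C2, the carbon with the methylene group, and N5 goes to C4, the carbon with the hydrogen.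

As drawn, from left to right, this step is a 1,3-dipolar cycloaddition of nitrous oxide to an alkyne.

What has to happen? Two bonds form, O7-C2 and N5-C4, and the product holds a ring of five atoms: C2, O7, N9, N5 and C4. The methylene group keeps its place on C2, and the chlorine-bearing ring stands apart from all of this.

So how high is the barrier? And when somebody quotes you that barrier, is there one number for it? The saddle point is one structure, yet any number for it needs a kind of energy, a zero, a level and a medium. Fix those terms to begin with. Energies are given in electronic energy at ωB97M-V/def2-TZVP//B3LYP-D3(BJ)/def2-SVP in the gas phase and a barrier is counted from the separated molecules, unless something else is named. In these terms, the step faces a barrier of 28.2 kcal/mol at ωB97M-V/def2-TZVP//B3LYP-D3(BJ)/def2-SVP in the gas phase, in electronic energy, above the separated molecules.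

Now keep the geometries and change the method behind the energy. What happens to the number? One set of structures, the saddle point and the minima on both sides as optimised at B3LYP-D3(BJ)/def2-SVP, gives a barrier in electronic energy above the separated molecules in the gas phase of 22.6 kcal/mol at B3LYP-D3(BJ)/def2-SVP, 24.2 kcal/mol at B3LYP/6-31G(d), 25.4 kcal/mol at PBE0-D3(BJ)/def2-TZVP, 30.7 kcal/mol at ωB97X-D/def2-TZVP and 28.2 kcal/mol at ωB97M-V/def2-TZVP.

How far does each of these stand from the level that made the geometries? Go through them in turn. To start, with B3LYP-D3(BJ)/def2-SVP as the reference, B3LYP/6-31G(d)//B3LYP-D3(BJ)/def2-SVP gives a barrier, counted from the separated molecules, that is 1.6 kcal/mol higher, in electronic energy in the gas phase. Then, with B3LYP-D3(BJ)/def2-SVP as the reference, PBE0-D3(BJ)/def2-TZVP//B3LYP-D3(BJ)/def2-SVP gives a barrier, counted from the separated molecules, that is 2.8 kcal/mol higher, in electronic energy in the gas phase. And then, with B3LYP-D3(BJ)/def2-SVP as the reference, ωB97X-D/def2-TZVP//B3LYP-D3(BJ)/def2-SVP gives a barrier, counted from the separated molecules, that is 8.1 kcal/mol higher, in electronic energy in the gas phase.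

The medium comes next. What becomes of the barrier when a continuum surrounds the molecules? Two solvents and two models make four cases, so take them one by one. In the opening case, the barrier, counted from the separated molecules, rises by 1.4 kcal/mol on the way from the gas phase into a conductor-like polarizable continuum model of acetonitrile, at B3LYP-D3(BJ)/def2-SVP, in electronic energy. With the second model of that solvent, the barrier, counted from the separated molecules, moves by 0.3 kcal/mol on the way from the gas phase into the SMD (solvation model based on density) continuum model of acetonitrile, at B3LYP-D3(BJ)/def2-SVP, in electronic energy: the two values count as about the same. Now the other solvent: the barrier, counted from the separated molecules, moves by 0.8 kcal/mol on the way from the gas phase into a conductor-like polarizable continuum model of toluene, at B3LYP-D3(BJ)/def2-SVP, in electronic energy: the two values count as about the same. With its second model, the barrier, counted from the separated molecules, moves by 0.0 kcal/mol on the way from the gas phase into the SMD (solvation model based on density) continuum model of toluene, at B3LYP-D3(BJ)/def2-SVP, in electronic energy: the two values count as about the same.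

And where does the step lead? Turn to the far end of the path, the ring of five atoms.

The step shows a -41.4 kcal/mol reaction energy at B3LYP-D3(BJ)/def2-SVP in the gas phase, in electronic energy, between the minima at the two ends of the path.

The step has a -43.3 kcal/mol reaction energy at ωB97M-V/def2-TZVP//B3LYP-D3(BJ)/def2-SVP in the gas phase, in electronic energy, between the minima at the two ends of the path.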